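`Fc1ccccc1[C:5](/[CH:2]=[CH:8]\[CH3:1])=[O:4]`

The carbonyl carbon C5 bears a fluorophenyl ring, the oxygen O4 and the alkene carbon C2. C2 is double-bonded to C8, and C8 carries the methyl carbon C1, which holds H1. The methyl group and the carbonyl group stand cis on the C8-C2 double bond. The step is drawn as `Fc1ccccc1[C:5](/[CH:2]=[CH:8]\[CH3:1])=[O:4]>>Fc1ccccc1/[C:5](=[CH:2]/[CH:8]=[CH2:1])[OH:4]`. The step drawn here, read from left to right, is a [1,5] sigmatropic shift of hydrogen from a methyl group, cis to the carbonyl group, to the oxygen of an enone or enal, giving a dienol.

In the drawing, H1-O4 forms and H1-C1 breaks. C1-C8 rises to a double bond, C8-C2 drops to a single bond, C2-C5 rises to a double bond and C5-O4 drops to a single bond.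

The forecaster reasoned that the methyl hydrogens on C1 were only weakly activated. It expected breaking H1-C1 to cost a lot and the barrier to be high. It reasoned that the dienol should be less stable than the enone. It concluded that the transition state should be late, with H1 already far from C1 and close to O4. The forecaster expected H1-C1 to change before H1-O4. It argued that the tighter bond had to loosen before O4 could capture the hydrogen. The forecaster pictured one concerted sweep with a single saddle and no intermediate.

The calculation now follows the path from the reactant end. The level is B3LYP-D3(BJ)/def2-SVP in the gas phase, the energies are given in electronic energy and a barrier is counted from the minimum at the reactant end of the path, unless something else is named. By bond order is meant the Wiberg bond order in the IAO basis, by charge the IAO charge. Take H1 and its two partners, C1 and O4. 6% into the stretch of the path in which the bonds change, the electronic energy at B3LYP-D3(BJ)/def2-SVP in the gas phase stands at 9.3 kcal/mol above the minimum at the reactant end of the path; H1-O4 is 1.77 Å long (bond order 0.06), H1-C1 is 1.10 Å long (0.87).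

Where does the transition state lie? 42% of the stretch of the path in which the bonds change lies before the transition state. For this saddle point, the calculation gives a barrier that comes to 30.4 kcal/mol above the minimum at the reactant end of the path, in electronic energy at ωB97M-V/def2-TZVP//B3LYP-D3(BJ)/def2-SVP in the gas phase. The path's own profile has a barrier that comes to 27.1 kcal/mol above the minimum at the reactant end of the path, in electronic energy at B3LYP-D3(BJ)/def2-SVP in the gas phase. The blind forecast of 41.0 kcal/mol for the barrier in electronic energy above the minimum at the reactant end of the path at B3LYP-D3(BJ)/def2-SVP in the gas phase turned out 13.9 kcal/mol too high. On the position of the saddle point, the blind forecast that the transition state would be late does not hold: the two forming and breaking bonds have made 53% of their change in bond order at the transition state, on average: by that measure (under 40% early, over 60% late) it is central; where it lies on the way, in per cent of the stretch, is another measure.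

Do H1-C1 and H1-O4 change together or one after the other? At the transition state, H1-C1 and H1-O4 are about equally far along. H1-C1 reaches half of its change at 40% of the stretch of the path in which the bonds change, and H1-O4 reaches half of its change at 42% of that stretch. The blind forecast that H1-C1 would change before H1-O4 along the path stays open: the calculation does not settle it.

Next, the profile as a whole. The forecast that the path would run in one stage holds: the path has a single stage.

Return now to H1, C1 and O4. 98% into the stretch of the path in which the bonds change, the electronic energy at B3LYP-D3(BJ)/def2-SVP in the gas phase stands at 13.7 kcal/mol above the minimum at the reactant end of the path; H1-O4 is 0.98 Å long (bond order 0.77), H1-C1 is 1.88 Å long (0.07). The point at 98% of that stretch is not the path's end: its energy stands 3.8 kcal/mol above the minimum at the product end of the path. The calculation finds a reaction energy that comes to 9.9 kcal/mol between the minima at the two ends of the path, in electronic energy at B3LYP-D3(BJ)/def2-SVP in the gas phase.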